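A: The forecaster could see the drawn structures, the bonds that change, the level and the medium. It saw no number of the calculation. The reactant is `C#CC(=O)CC(C)C`, with labels `C#C[C:1](=O)[CH2:2][CH:5](C)[CH3:4]`, and the products are `C=CC` and `C#CC(C)=O`.

B: What do the drawings demand?

A: C1 is the carbonyl carbon, C2 the methylene next to it, C5 the branching carbon and C4 one of its methyl groups. C2-C1 breaks, C5-C4 breaks and C4-C1 forms. C5-C2 rises to a double bond. The methyl group moves from the branching carbon to the carbonyl carbon, and propene leaves.

B: And the reacting atoms at the saddle point?

A: They form a ring of four atoms.

B: How did the forecaster argue from that?

A: The forecaster reasoned that a migrating methyl group lacks the spherical orbital of a hydrogen atom. It would have to bridge its old and its new partner with its own substituents bent back. The forecaster judged that a four-centre array should give poor overlap for such a shift. The forecaster thought that the carbonyl group and the alkyne could take up some charge, but it thought that this would open no easy route. The climb was expected to lie above those of comparable hydrogen transfers.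

B: What about the geometry?

A: Both breaking bonds should be stretched beyond their resting lengths at the saddle point. The forecaster assumed that the carbonyl group would ease the change at its own carbon, so the bond from methylene to carbonyl carbon was expected to be the more stretched of the two. The forecaster pictured scission and bond making as advancing jointly, and it expected a saddle point midway between the two ends.

B: Then the optimised structures. Where do the breaking bonds start?

A: The reactant minimum has a C5-C4 distance of 1.53 Å at the reactant end of the path and a C2-C1 distance of 1.52 Å.

B: And the methyl bond at the saddle point?

A: There the calculation finds a C5-C4 distance of 2.32 Å at the transition state. On this bond, the forecast of 2.05 Å for C5-C4 is 0.27 Å shorter than the calculated value.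

B: The bond next to the carbonyl group?

A: The same structure shows a C2-C1 distance of 1.68 Å. The forecast of 2.15 Å for C2-C1 is 0.47 Å longer than the calculated value.

B: How is the new bond doing?

A: It stands at a C4-C1 distance of 1.90 Å, against a C4-C1 distance of 1.51 Å at the product end of the path.

B: How far has each bond come? State the convention.

A: Here the charges are IAO charges and the bond orders are of Wiberg's kind, in the IAO basis, at B3LYP-D3(BJ)/def2-SVP. By that count C5-C4 has made 76% of its change in bond order at the transition state, C4-C1 has made 56% of its change in bond order and C2-C1 has made 29% of its change in bond order. Over the set, the three forming and breaking bonds have made 54% of their change in bond order on average. As to where the saddle point sits, the blind forecast that the transition state would be central holds: the transition state is central.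

B: Now the height. Under which convention?

A: For the energies, the level is ωB97M-V/def2-TZVP//B3LYP-D3(BJ)/def2-SVP in the gas phase and the energies are given in electronic energy, unless something else is named; a barrier is counted from the minimum at the reactant end of the path. The products end gives a reaction energy in electronic energy between the minima at the two ends of the path at ωB97M-V/def2-TZVP//B3LYP-D3(BJ)/def2-SVP in the gas phase that comes to 20.8 kcal/mol. The climb comes out as a barrier of 96.5 kcal/mol in electronic energy above the minimum at the reactant end of the path at ωB97M-V/def2-TZVP//B3LYP-D3(BJ)/def2-SVP in the gas phase. For the height, the blind forecast of 78.0 kcal/mol for the barrier in electronic energy above the minimum at the reactant end of the path at ωB97M-V/def2-TZVP//B3LYP-D3(BJ)/def2-SVP in the gas phase lies 18.5 kcal/mol under the calculated value.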